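The forecaster in this case had no number of the calculation before it. What it could see was the drawn step, `FC(F)(F)[C:9]([O:8][CH2:5][C:1](Br)=[CH2:3])=[NH:2]>>FC(F)(F)[C:9](=[O:8])[NH:2][CH2:3][C:1](Br)=[CH2:5]`, along with the bonds that change, the level, the medium and the question asked.

As drawn, from left to right, this step is a [3,3]-sigmatropic rearrangement of an allylic imidate to an amide (the Overman type).

On the left of the arrow, C9 carries the trifluoromethyl group and is bound to O8 and to N2, which bears a hydrogen. From O8 the chain runs through the methylene carbon C5 to C1, which bears the bromine and is doubly bonded to the terminal carbon C3. On the right, N2 is bound to C3 and O8 has become a carbonyl oxygen on C9. The six atoms N2, C9, O8, C5, C1 and C3 are linked in a row, and N2-C3 joins the two ends of that row. One bond forms, N2-C3, and one breaks, O8-C5. In the same step C9-O8 rises to a double bond and N2-C9 drops to a single bond. C5-C1 likewise rises to a double bond, and C1-C3 drops to a single bond. The drawing leaves open how high the barrier is, how long the two bonds are at the transition state and which end of the path that structure resembles.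

The forecaster reasoned that the amide should be much more stable than the imidate, since it thought the carbonyl stronger than the imine. The forecaster concluded that the transition state should be early and should resemble the reactant. The forecaster expected the trifluoromethyl group on C9 to lower the barrier somewhat. The forecaster judged that the bromine on C1 should hardly change the barrier. The forecaster expected O8-C5 to be only moderately stretched and N2-C3 to be still long at the transition state. The forecaster expected the bond being broken to be shorter than the bond being formed. The forecaster inferred from all this a definite barrier and a definite distance for each of the two bonds.

For the energies that come next, the level is ωB97X-D/def2-TZVP//B3LYP-D3(BJ)/def2-SVP in the gas phase, the energies are given in free energy (low modes after Grimme, 1 M) and a barrier is counted from the minimum at the reactant end of the path, unless something else is named. The balance of the step is a reaction energy of -19.0 kcal/mol in free energy (low modes after Grimme, 1 M) between the minima at the two ends of the path at ωB97X-D/def2-TZVP//B3LYP-D3(BJ)/def2-SVP in the gas phase. Reaching the saddle point takes a barrier that comes to 38.3 kcal/mol in free energy (low modes after Grimme, 1 M) above the minimum at the reactant end of the path at ωB97X-D/def2-TZVP//B3LYP-D3(BJ)/def2-SVP in the gas phase. The blind forecast of 26.5 kcal/mol for the barrier in free energy (low modes after Grimme, 1 M) above the minimum at the reactant end of the path at ωB97X-D/def2-TZVP//B3LYP-D3(BJ)/def2-SVP in the gas phase turned out 11.8 kcal/mol too low.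

The geometry comes next. At the saddle point the reacting atoms form a ring of six atoms, and they lie roughly as in the chair form of cyclohexane. The breaking bond starts from an O8-C5 distance of 1.43 Å at the reactant end of the path. The optimised saddle point has an O8-C5 distance of 1.93 Å at the transition state. The forecast of 2.00 Å for O8-C5 turned out 0.07 Å too long, which counts as a hit. The forming bond appears in the same structure with an N2-C3 distance of 2.14 Å. The forecast of 2.15 Å for N2-C3 turned out 0.01 Å too long, which counts as a hit. The amide carries an N2-C3 distance of 1.44 Å at the product end of the path.

Along the path the bonds change in one stage. For the electronic description of the saddle point, by bond order is meant the Wiberg bond order in the IAO basis, by charge the IAO charge, at B3LYP-D3(BJ)/def2-SVP. Around the ring the computed structure shows an N2-C3 bond order of 0.34 at the transition state and an O8-C5 bond order of 0.41. The bonds between them carry a C9-O8 bond order of 1.37 beside an N2-C9 bond order of 1.55. On the allyl side stand a C5-C1 bond order of 1.39 and a C1-C3 bond order of 1.48. The charges can be followed along the same stretch of the path. The heteroatoms go from a charge of -0.32 e on O8 at the reactant end of the path to a charge of -0.41 e on O8 at the transition state, and from a charge of -0.47 e on N2 at the reactant end of the path to a charge of -0.43 e on N2 at the transition state. The two allyl termini go from a charge of -0.05 e on C5 at the reactant end of the path to a charge of -0.10 e on C5 at the transition state, and from a charge of -0.27 e on C3 at the reactant end of the path to a charge of -0.16 e on C3 at the transition state.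

How far the two drawn bonds have come can be put in figures. N2-C3 stands at 35% of its change in bond order, and O8-C5 stands at 54% of its change in bond order. On average the two forming and breaking bonds stand at 44% of their change in bond order. On the look of the transition state, the blind forecast that the transition state would be early does not hold: the transition state is central.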